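Look at the reactant first, `C/[N:4]=[C:2](\N)[C:3](C)=[CH2:9]`. C2 carries an amino group, has a double bond to N4 and a single bond to C3. N4 carries a methyl group. C3 carries a methyl group and a methylene end, C9, joined to it by a double bond. N4, C2, C3 and C9 therefore make a chain of four atoms with a double bond at each end.

The same molecule with the other channel's labels is `C=[C:3](/[C:2](N)=[N:4]/C)[CH3:8]`, and here the methyl carbon on C3 is called C8. C2, C3 and N4 keep their names in both drawings.

Now the fork. Channel 1 is drawn as `C/[N:4]=[C:2](\N)[C:3](C)=[CH2:9]>>C[N:4]1[CH2:9][C:3](C)=[C:2]1N`. C9-N4 forms and closes a four-membered ring of N4, C2, C3 and C9. C2-N4 drops to a single bond, C2-C3 rises to a double bond and C3-C9 drops to a single bond. The amino group stays on C2 and the methyl group stays on C3.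

Channel 2 is drawn as `C=[C:3](/[C:2](N)=[N:4]/C)[CH3:8]>>C=[C:3]=[C:2](N)[N:4](C)[CH3:8]`. Here C8-C3 breaks and C8-N4 forms: the methyl carbon sits on C3 in the reactant and on N4 in the product. C2-N4 drops to a single bond and C2-C3 rises to a double bond, as in channel 1. C3 keeps its double bond to the methylene carbon, and the product has two double bonds in a row at C3. N4 carries two methyl groups there, and no ring is left in the product.

The two channels share what happens at C2. They differ in which carbon bonds to N4, and only channel 2 breaks a bond outright.

The forecaster reasoned that bringing N4 and C9 together would need a twist. It thought that this twist would disrupt the conjugation of the amidine. It also expected the four-membered ring to work against the closure. For channel 2 the forecaster pictured a transition state with C8 bonded only weakly to both C3 and N4. It reasoned that a simple methyl group would have no empty orbital to ease that. The forecaster argued that the breaking carbon-carbon bond would be strong and that the product would be a high-energy species. The forecaster expected that channel 1 would lie well below channel 2 in barrier.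

What follows is electronic energy at B3LYP-D3/TZVP in the gas phase wherever nothing else is named, with each barrier counted from the reactant as the data set optimised it on its own.

The energies are the RGD1 data set's own, at B3LYP-D3/TZVP; the set assigned each saddle point to its reaction with a trained classifier and reports no path followed from any of them at a DFT level; bond orders and charges are ours, at B3LYP-D3(BJ)/def2-SVP on the data set's geometries.

The blind forecast that channel 1 would have the lower barrier holds: the barrier in electronic energy at B3LYP-D3/TZVP in the gas phase (above the reactant as the data set optimised it on its own) on channel 1, 50.3 kcal/mol, is lower than that on channel 2, 96.0 kcal/mol. On the size of the gap: the blind forecast of 30.0 kcal/mol for the gap by which channel 1 would lie below the other, both barriers taken in electronic energy at B3LYP-D3/TZVP in the gas phase (above the reactant as the data set optimised it on its own), came out 15.7 kcal/mol too small.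

Next, the two saddle points. Bond orders are Wiberg bond orders in the IAO basis and charges are IAO charges, at B3LYP-D3(BJ)/def2-SVP on the data set's geometries. At each saddle point the reacting atoms form a ring of four atoms. The transition state is central in both channels. In channel 1 the bond to look at is the new one at N4: C9-N4 has made 58% of its change in bond order at the transition state of channel 1. In channel 2 both bonds of the methyl carbon count: C8-N4 has made 44% of its change in bond order at the transition state of channel 2, and C8-C3 has made 55% of its change in bond order. The carbon of the new bond to N4 has a charge of -0.14 e on C9 at the transition state of channel 1, and its counterpart has a charge of -0.30 e on C8 at the transition state of channel 2.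

Now the products. The reaction energy in electronic energy at B3LYP-D3/TZVP in the gas phase (between the molecules of the two sides, each as the data set optimised it on its own) on channel 2, 31.8 kcal/mol, is higher than that on channel 1, 25.0 kcal/mol.

Setting the two saddle points beside each other, channel 1 has the lower barrier of the two channels told here, and the barrier in electronic energy at B3LYP-D3/TZVP in the gas phase (above the reactant as the data set optimised it on its own) of channel 2 lies 45.7 kcal/mol above that of channel 1.

That leaves the nitrogen, the atom that gains a new bond in both channels. The charge on N4 at the transition state of channel 2, -0.25 e, is more positive than that at the transition state of channel 1, -0.30 e.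

Does the charge on N4 at the transition state go along with the barrier here?

In this pair the lower barrier in electronic energy at B3LYP-D3/TZVP in the gas phase goes with the more negative charge on N4 at the transition state.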